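As drawn in `C/[N+:1]([O-:9])=[CH:4]/c1cccc(Cl)c1.FC(F)(F)[C:8]#[CH:3]>>C[N:1]1[O:9][CH:3]=[C:8](C(F)(F)F)[C@@H:4]1c1cccc(Cl)c1`, a methyl group sits on N1 of the nitrone, the atom between the two reacting ends of that molecule, O9 and C4. C4 bears one hydrogen and an aryl ring with chlorine at its meta position, and a double bond joins it to N1. N1 carries the formal positive charge; O9, held to N1 by a single bond, carries the formal negative charge. The other molecule is a terminal alkyne, with a triple bond between C3 and C8: C3 bears one hydrogen, and C8 bears a trifluoromethyl group. The nitrone brings the three-atom chain O9, N1, C4 to the reaction, and the alkyne brings the two-atom unit C3, C8. Two bonds form: C4-C8 joins the carbon end of the nitrone to the substituted alkyne carbon, and O9-C3 joins the oxygen to the alkyne carbon that bears hydrogen. In the same step, C4-N1 drops to a single bond and C8-C3 drops to a double bond. The product holds a new, uncharged ring of five atoms. C4 has become a stereocentre, with four different groups around it.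

The numbers of 43 reactions of our own computing, each, as drawn, a 1,3-dipolar cycloaddition of a nitrone to an alkyne, stand together on a card (a summary in numbers, counted over reactions of one class) of this reaction's class; they all pair a nitrone with a terminal alkyne; of each the card counts the path that bonds the substituted carbon of the alkyne to the carbon end of the dipole. From member to member of the card the group on the nitrone's carbon and the group on the triple bond change; as drawn they differ in nothing else. The setting: electronic energy, ωB97M-V/def2-TZVP//B3LYP-D3(BJ)/def2-SVP, the gas phase; a barrier is measured from the separated molecules. With 9.8 kcal/mol as their median, eight of ten of the card's barriers fall between 7.8 kcal/mol and 16.5 kcal/mol. The card checks itself: one member is left out and estimated by the median of the rest, and so each in turn; the mean miss is 2.6 kcal/mol, and for 53% of the members the estimate comes within two kcal/mol. The card's estimate for this reaction, made without it, comes to 9.9 kcal/mol. Computed, this reaction's barrier comes to 9.1 kcal/mol. This reaction's barrier falls inside the span of eight of ten of the card's barriers. The estimate is 0.8 kcal/mol too high; this miss is smaller than the card's mean error, 2.6 kcal/mol. At the saddle point, for C4-C8 the card's middle eight tenths run from 2.22 Å to 2.32 Å, the card's estimate is 2.25 Å, the calculated length 2.28 Å; for O9-C3 the card's middle eight tenths run from 1.95 Å to 2.09 Å, the card's estimate is 2.02 Å, the calculated length 1.99 Å.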